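What happens when this ketene meets the alkyne, and which new bond forms first?

Start from the drawing: `C[C:6](=[O:1])[C:8](c1ccccn1)=[C:2]=[O:4].C[C:10]#[CH:3]>>C[c:6]1[o:1][c:10](C)[cH:3][c:2](=[O:4])[c:8]1-c1ccccn1`. On the left, C2 is the central carbon of the ketene, doubly bonded to both O4 and C8. C8 carries the pyridine ring and is joined to C6, and C6 carries a methyl group and the carbonyl oxygen O1. In the alkyne, C10 carries a methyl group and C3 carries a hydrogen. Two bonds must form, O1-C10 and C2-C3. The drawn product is a six-membered ring that holds one oxygen. As drawn, from left to right, this step is a [4+2] cycloaddition of an alpha-oxoketene with an alkyne to a 4H-pyran-4-one.

Before any numbers, consider what a forecaster reasoned from these structures. The forecaster reasoned that C2 would be strongly electrophilic because O4 and the acetyl group flank it. It reasoned that the methyl group on C10 would push electron density toward C3. The forecaster concluded that C3 would make the natural first contact by attacking C2. The forecaster expected negative charge to build onto O1, and it expected C10 to take on cation character. O1-C10 should then trail C2-C3 and should close largely past the barrier. The forecaster judged that ring closure by oxygen would be downhill once C2-C3 was substantially formed, and it expected one stage with no discrete intermediate. The forecaster argued that a triple bond would be a poor partner for a ketene, and it judged that the barrier should be raised by this. The forecaster pictured a transition state at a central position that would resemble neither end of the path.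

Now the calculation. What follows is electronic energy at B3LYP-D3(BJ)/def2-SVP in the gas phase wherever nothing else is named, with each barrier counted from the complex of the two partners. The charges are IAO charges and the bond orders are of Wiberg's kind, in the IAO basis. Follow the distance from C2 to C3 and the distance from O1 to C10. At 2% of the stretch of the path in which the bonds change the electronic energy at B3LYP-D3(BJ)/def2-SVP in the gas phase is 14.0 kcal/mol above the complex of the two partners, with O1-C10 at 2.58 Å (bond order 0.02), C2-C3 at 2.42 Å (0.10).

Where does the transition state lie? The transition state lies at 31% of the stretch of the path in which the bonds change. Read the same two pairs of atoms at that saddle point. At 31% of the stretch of the path in which the bonds change the electronic energy at B3LYP-D3(BJ)/def2-SVP in the gas phase is 19.7 kcal/mol above the complex of the two partners, with O1-C10 at 2.38 Å (bond order 0.09), C2-C3 at 1.96 Å (0.40). The height of that saddle point comes out as a barrier of 24.9 kcal/mol in electronic energy above the complex of the two partners at ωB97M-V/def2-TZVP//B3LYP-D3(BJ)/def2-SVP in the gas phase. Beside it stands a barrier of 19.7 kcal/mol in electronic energy above the complex of the two partners at B3LYP-D3(BJ)/def2-SVP in the gas phase. The blind forecast of 24.0 kcal/mol for the barrier in electronic energy above the complex of the two partners at B3LYP-D3(BJ)/def2-SVP in the gas phase was 4.3 kcal/mol too high. The blind forecast that the transition state would be central does not hold: judged by how far the bond changes have come at the transition state, 23% on average (under 40% early, over 60% late), the transition state is early; the per cent of the stretch says where it lies on the way, which is another measure.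

Do the two new bonds change together or one after the other? The blind forecast that C2-C3 would change before O1-C10 along the path holds: along the path C2-C3 changes before O1-C10. C2-C3 is half changed at 39% of the stretch of the path in which the bonds change. O1-C10 is half changed at 66% of that stretch.

And the shape of the whole path? The blind forecast that the path would run in one stage holds: the path runs in one stage.

At 31% of the stretch of the path in which the bonds change the path is not yet at its end: the energy there lies 79.4 kcal/mol above the minimum at the product end of the path. The calculation gives a reaction energy of -59.7 kcal/mol in electronic energy between the minima at the two ends of the path at B3LYP-D3(BJ)/def2-SVP in the gas phase.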